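Read from the structures, the step is `C/[C:4](=[CH:3]/[C:9](C(F)(F)F)=[O:8])[O:2][C:5](=O)c1cccc(Cl)c1>>C[C:4](/[CH:3]=[C:9](/C(F)(F)F)[O:8][C:5](=O)c1cccc(Cl)c1)=[O:2]`. In the reactant, C4 carries a methyl group and the oxygen O2, and it is doubly bonded to C3, which holds one hydrogen. C3 is joined to C9, the carbon of a carbonyl group whose oxygen is O8 and which also bears the trifluoromethyl group. O2 is the link to C5, a second carbonyl carbon, and C5 bears a chlorophenyl group with the chlorine meta to the point of attachment. C5, its carbonyl oxygen and this chlorophenyl group make up an acyl unit. The oxygens O2 and O8 are connected through the chain C4, C3, C9, and on the carbon-carbon double bond of the reactant, O2 and C9 stand on the same side as drawn.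

In the product the same chain and the same acyl unit are present, but C5 now sits on O8: the acyl unit has passed from one oxygen of the chain to the other. O8-C5 forms and O2-C5 breaks in the same step. Along the chain the drawn double and single bonds trade places: C4-O2 rises to a double bond, C3-C4 drops to a single bond, C9-C3 rises to a double bond and O8-C9 drops to a single bond. C4, with its methyl group, becomes the carbon of an acetyl group. C9 keeps the trifluoromethyl group and now carries O8 on a new carbon-carbon double bond, on which C4 and O8 stand on the same side as drawn. What remains to ask is how high the saddle point between these two structures lies.

Each number in a solvent rests on single points at the gas-phase geometries, in electronic energy at B3LYP-D3(BJ)/def2-SVP, and is set against the gas phase; the barrier is counted from the minimum at the reactant end of the path; up to 0.5 kcal/mol counts as about the same. For this passage of C5 from O2 to O8, the calculation finds a barrier of 15.8 kcal/mol in the gas phase. The conductor-like model raises the barrier by 0.8 kcal/mol in acetonitrile and raises it by 0.4 kcal/mol in toluene: the second counts as about the same as in the gas phase. SMD raises the barrier by 0.6 kcal/mol in acetonitrile and raises it by 0.3 kcal/mol in toluene: the second counts as about the same as in the gas phase. The conductor-like model and SMD lie within 0.5 kcal/mol of each other in the barrier, for each solvent. By charge is meant the IAO charge. The labelled atoms are the chain atoms C3, C4 and C9, the oxygens O2 and O8 at its ends, and the acyl carbon C5; at them O8-C5 forms, O2-C5 breaks, C9-C3 and C4-O2 rise to double bonds, and O8-C9 and C3-C4 drop to single bonds. Signs aside, the labelled atoms bear 0.17 e more charge at the transition state than at the reactant end of the path. Of every 100 steps computed alike whose labelled atoms bear over 0.10 e more charge, signs aside, at the transition state, acetonitrile in the conductor-like model lowers the barrier in 64, leaves it about the same in 21 and raises it in 15: this step is one of the 15 with the higher barrier; in SMD acetonitrile raises this step's barrier.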